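I start with what is drawn. The diene is `Br[C:1]([CH:8]=[CH2:5])=[CH2:2]`. Bromine sits on C1, an inner carbon. C1 is joined to the terminal methylene C2 and to C8, and C8 carries the other terminal methylene, C5. The second molecule is `O=[N+]([O-])c1ccc(C[CH:9]=[O:4])cc1`. Its aldehyde carbon C9 is double-bonded to O4. C9 also carries a methylene, and that methylene holds a benzene ring with a nitro group opposite it.

So C9 and O4 must bond to the two diene ends, C2 and C5. A new ring of six atoms closes: O4, C9 and the four diene carbons. That gives me a fork. One branch joins C5 to C9 and C2 to O4: `Br[C:1]([CH:8]=[CH2:5])=[CH2:2].O=[N+]([O-])c1ccc(C[CH:9]=[O:4])cc1>>O=[N+]([O-])c1ccc(C[C@@H:9]2[CH2:5][CH:8]=[C:1](Br)[CH2:2][O:4]2)cc1`. The other joins C2 to C9 and C5 to O4: `Br[C:1]([CH:8]=[CH2:5])=[CH2:2].O=[N+]([O-])c1ccc(C[CH:9]=[O:4])cc1>>O=[N+]([O-])c1ccc(C[C@@H:9]2[CH2:2][C:1](Br)=[CH:8][CH2:5][O:4]2)cc1`. The first branch goes by the name para, the second by the name meta. In the para ring, C1 stands across from C9. In the meta ring, C2 lies between C9 and C1. Each branch comes in an exo and an endo form with the same bonds, and I now have four paths. On each path two bonds form. In the para branch, C9-O4 drops to a single bond. C5-C8 drops to a single bond, C1-C2 drops to a single bond, and C8-C1 gains double-bond character.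

What would one expect from the structures alone? The forecaster reasoned that the carbon-carbon bond would form ahead of the carbon-oxygen bond. The forecaster reasoned that the diene end attacking C9 should be the more nucleophilic one. The forecaster judged that C5 should be that end, which is probably mistaken, since bromine's lone pair should make C2 the more nucleophilic end. The forecaster expected that the para paths would lie below the meta paths. The forecaster thought that the meta saddle points would also bring the arm on C9 close to the bromine on C1. For exo and endo, the forecaster reasoned that the saturated arm on C9 would offer no conjugated acceptor. The forecaster expected that the endo form would press this arm against the inner diene carbons. The forecaster judged that exo should lie below endo within each branch. The forecaster thought that the para and meta split would be the wider one.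

Now the energies. What follows is electronic energy at ωB97M-V/def2-TZVP on geometries from B3LYP-D3(BJ)/def2-SVP in the gas phase, with each barrier counted from the separated molecules, wherever nothing else is named. The blind forecast that the barriers would rise in the order the exo para path, the endo para path, the exo meta path and the endo meta path does not hold: in rising order of the barrier in electronic energy above the separated molecules at ωB97M-V/def2-TZVP//B3LYP-D3(BJ)/def2-SVP in the gas phase: the exo meta path, 23.0 kcal/mol, and the endo para path, 23.8 kcal/mol, and the endo meta path, 24.0 kcal/mol, about the same; the exo para path, 25.5 kcal/mol.

How far have the bonds come at each saddle point? The bond orders are of Wiberg's kind, in the IAO basis and the charges are IAO charges, at B3LYP-D3(BJ)/def2-SVP. I take the para branch now, exo form in hand: the optimised structure has lengths of 2.06 Å for C5-C9 and 2.03 Å for C2-O4 at the transition state of the exo para path. Its endo twin has lengths of 2.04 Å for C5-C9 and 2.04 Å for C2-O4 at the transition state of the endo para path. In the meta branch, the exo form comes to lengths of 2.02 Å for C2-C9 and 2.08 Å for C5-O4 at the transition state of the exo meta path. The endo form comes to lengths of 2.01 Å for C2-C9 and 2.09 Å for C5-O4 at the transition state of the endo meta path. The transition state is central in all four paths.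

I commit to the comparison now, exo meta against endo para. The barrier in electronic energy above the separated molecules at ωB97M-V/def2-TZVP//B3LYP-D3(BJ)/def2-SVP in the gas phase of the endo para path and that of the exo meta path lie 0.8 kcal/mol apart, which counts as about the same. The exo meta path and the endo para path lie too close to name a winner. The meta pair is next: the barrier in electronic energy above the separated molecules at ωB97M-V/def2-TZVP//B3LYP-D3(BJ)/def2-SVP in the gas phase of the endo meta path and that of the exo meta path lie 0.9 kcal/mol apart, which counts as about the same. Then I set the two exo forms side by side: the barrier in electronic energy above the separated molecules at ωB97M-V/def2-TZVP//B3LYP-D3(BJ)/def2-SVP in the gas phase of the exo para path lies 2.5 kcal/mol above that of the exo meta path.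

What do the meta saddle points show about their two new bonds? At the transition state of the exo meta path, C2-C9 is further along than C5-O4. Likewise, C2-C9 is further along than C5-O4 at the transition state of the endo meta path.

Now the charges on the reacting atoms. I begin with the exo form in the meta branch, which carries a charge of -0.30 e on C2 at the transition state of the exo meta path and a charge of -0.12 e on C5. Its carbonyl pair has a charge of 0.17 e on C9 and a charge of -0.46 e on O4. I turn to the exo form in the para branch, which carries a charge of -0.29 e on C5 at the transition state of the exo para path and a charge of -0.13 e on C2. Its carbonyl pair has a charge of 0.16 e on C9 and a charge of -0.44 e on O4.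

The product side comes next, and I find a reaction energy on the exo meta path of -30.5 kcal/mol in electronic energy between the separate, relaxed molecules of the two sides at ωB97M-V/def2-TZVP//B3LYP-D3(BJ)/def2-SVP in the gas phase. Beside it stands a reaction energy on the endo para path of -30.4 kcal/mol in electronic energy between the separate, relaxed molecules of the two sides at ωB97M-V/def2-TZVP//B3LYP-D3(BJ)/def2-SVP in the gas phase. Then comes a reaction energy on the exo para path of -30.1 kcal/mol in electronic energy between the separate, relaxed molecules of the two sides at ωB97M-V/def2-TZVP//B3LYP-D3(BJ)/def2-SVP in the gas phase. I also note a reaction energy on the endo meta path of -29.1 kcal/mol in electronic energy between the separate, relaxed molecules of the two sides at ωB97M-V/def2-TZVP//B3LYP-D3(BJ)/def2-SVP in the gas phase.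

One check remains, the barriers from the method that gave the geometries. I read a 17.0 kcal/mol barrier in electronic energy above the separated molecules at B3LYP-D3(BJ)/def2-SVP in the gas phase on the exo meta path. Beside it stands a 16.8 kcal/mol barrier in electronic energy above the separated molecules at B3LYP-D3(BJ)/def2-SVP in the gas phase on the endo para path. Then comes a 16.8 kcal/mol barrier in electronic energy above the separated molecules at B3LYP-D3(BJ)/def2-SVP in the gas phase on the endo meta path. I also note a 19.4 kcal/mol barrier in electronic energy above the separated molecules at B3LYP-D3(BJ)/def2-SVP in the gas phase on the exo para path.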